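Given `[H]/N=[C:2](/C#N)[CH2:3][C:9](=C)[O:5]C>>C=[C:9]=[CH2:3].[H]/N=[C:2](/C#N)[O:5]C`, which bonds have to be made and broken, and what barrier does this step carry?

The bonds that change in this step: a carbon-oxygen bond forms, a carbon-carbon bond breaks, a carbon-oxygen bond breaks and a carbon-carbon single bond becomes a double bond; the members of its class, steps that start from one molecule, drawn from two public data sets and recomputed here, share this pattern. The sorting looks at the changing bonds and at which of them share an atom, at nothing beyond in the molecule; the members hold up to 10 non-hydrogen atoms.

C2-O5 has to be made, and C3-C2 and C9-O5 have to be broken, all in the same step. The reactant is one open-chain molecule. C2 is an imine carbon: it carries a double bond to a nitrogen that bears one hydrogen, a cyano group, and a single bond to the methylene carbon C3. C3 bears two hydrogens and links C2 to C9. C9 carries a double bond to a terminal methylene group, a single bond to C3 and a single bond to O5. O5 is the oxygen of a methoxy group, with its two bonds going to C9 and to the methyl carbon. As drawn, C2, C3, C9 and O5 lie in a chain with C2 and O5 at its ends. At the saddle point these reacting atoms form a ring of four atoms. C3-C9 rises to a double bond. Two molecules come out of the step: the allene `C=[C:9]=[CH2:3]`, with C9 doubly bonded to both of its carbons, and `[H]/N=[C:2](/C#N)[O:5]C`, with the methoxy group now standing on C2.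

Both barriers are electronic energies in the gas phase, counted from the minimum at the reactant end of the path, on geometries from B3LYP-D3(BJ)/def2-SVP. Between B3LYP-D3(BJ)/def2-SVP and ωB97M-V/def2-TZVP this step's barrier moves by +3.9 kcal/mol: from 87.3 kcal/mol to 91.2 kcal/mol. Over 343 steps of the class, computed alike, that change has a median of +3.6 kcal/mol; its middle eight tenths run from +0.9 kcal/mol to +6.6 kcal/mol: this step lies inside that span. The barrier at B3LYP-D3(BJ)/def2-SVP with the class's median added came within 3.0 kcal/mol of the barrier at ωB97M-V/def2-TZVP in eight of ten or more of these steps: allow for as much on a next step of the class. Left as it stands, this step's 87.3 kcal/mol at B3LYP-D3(BJ)/def2-SVP lies 3.9 kcal/mol from its barrier at ωB97M-V/def2-TZVP; adding the median gives 90.9 kcal/mol and leaves 0.3 kcal/mol: within the allowance. This step belongs to the 343 steps counted.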